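`C(C(O)=O)Cc1o[c:3]([c:1]([n:8]1)-[c:6]1[cH:7]cc(c[c:4]1[Cl:5])Cl)-[c:2]1[cH:9]cccc1`

I start with the rings. An oxazole sits at the centre. A phenyl ring hangs on C3 by the single bond C3-C2. A dichlorophenyl ring hangs on C1 by the single bond C6-C1. Its chlorines sit on C4 and on a carbon further round that ring. A propanoic acid chain sits on the oxazole carbon between the ring oxygen and N8. Here is the molecule: `C(C(O)=O)Cc1o[c:3]([c:1]([n:8]1)-[c:6]1[cH:7]cc(c[c:4]1[Cl:5])Cl)-[c:2]1[cH:9]cccc1`. I read the moving part as C6-C1. The step is a rotation about the bond that joins two aromatic rings, through the plane. What stands around the axis? Of the four atoms beside the axis, C7 bears a hydrogen, C4 bears a chlorine, N8 is bare and C3 bears an aryl ring. Which way does the path go? Going through the plane brings C4 past N8 and C7 past C3. I note where the numbers come from. A neural network potential named OrbMol v2 yielded both energies and geometries.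

The forecaster began by reasoning that the ring on C1 could not lie flat at the start, with the chlorine on C4 avoiding the nitrogen lone pair and H7 or the chlorine pressing towards the neighbouring phenyl. It set the splayed outer bonds of the oxazole and the pull of conjugation against that crowding, and it settled on a fairly moderate twist. It judged the chlorine beside N8 a tolerable contact, since that nitrogen carries no substituent and the chlorine met only a lone pair. H7 then ran into C2 and C9 of the phenyl, and the forecaster thought that phenyl would turn towards perpendicular while the angles at C1 and C3 opened, absorbing much of the strain. Regained conjugation between the rings was counted as a partial offset. The acid chain and the far chlorine were treated as spectators, and the barrier was placed well below that of a doubly ortho-substituted biaryl.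

I take the energies first. The zero is the starting form, in gas-phase electronic energy, where nothing else is named. I find a climb of 6.5 kcal/mol in electronic energy to the saddle point, and beside it stands a barrier of 7.2 kcal/mol in free energy at 298 K, Grimme's treatment of low modes. The barrier comes from one starting conformer. For the barrier in electronic energy the forecast was 4.8 kcal/mol, 1.7 kcal/mol too low. Where does the path end? The end lies at 0.1 kcal/mol in electronic energy against the start, which counts as level. In free energy at 298 K, end minus start is -0.1 kcal/mol. How far does the axis turn? The twist about C6-C1 reads 2° at the transition state, against about 65° at the start and about 65° at the end. On the twist at the start the forecaster gave 48°, which is about 17° too narrow. At the saddle point the torsion angle C4-C6-C1-C3 comes to -177°. C6-C1 comes to 1.48 Å in the transition structure, against 1.47 Å at the start and 1.47 Å at the end. Which atoms meet on the way through? At the saddle point, where C4 meets N8, Cl5···N8 is down to 2.91 Å. Where C7 passes C3, H7···C2 closes to 2.37 Å in the transition state. The group joined through C3-C2 turns as well. I check the reference behind these numbers. The potential was fitted to ωB97M-V with def2-TZVPD. A last note on the path. Only this passage was computed, not the one that brings C4 past C3.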